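The problem as it is set: the formamide `COCCNC=O` gives up dihydrogen in one step, `COCC[NH:4][CH:5]=O>>COCC[N:4]=[C:5]=O.[H][H]`. How high is the barrier, and how long are H4-H5, C5-H5 and N4-H4 at the transition state? The convention for the answer is this: unless something else is named, an energy here is an electronic energy with zero-point energy at B97-D3/def2-mSVP in the gas phase, and a barrier is counted from the reactant as the data set optimised it. The energies at B97-D3/def2-mSVP are those of the data set of Grambow, Pattanaik and Green; the set checked that the motion of the imaginary mode fits the bonds that change and reports no path followed down from the saddle point; bond orders, charges and any energy named at B3LYP-D3(BJ)/def2-SVP are ours, on the data set's geometries.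

Which bonds change? In the reactant, H5 is bonded to the formyl carbon C5 and H4 to the nitrogen N4, and N4 and C5 are bonded to each other. In the products, H5 and H4 are bonded to each other, and the nitrogen and the carbon carry no hydrogen. So C5-H5 breaks, N4-H4 breaks and H4-H5 forms. The methoxyethyl chain on N4 is drawn the same on both sides.

What kind of transition state is this? The four atoms N4, C5, H5 and H4 form a ring of four at the saddle point.

How high should such a barrier be? The forecaster reasoned that bringing two hydrogens close while both of their bonds to heavy atoms are partly broken would be costly. It reasoned that the small angles of a ring of four would add to the cost, and that no lone pair or pi system could ease it. The forecaster thought that the amide's delocalisation would have to be partly given up as well. It expected a value in the range it held typical for loss of dihydrogen from carbonyl compounds.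

For this case the calculation gives a 73.2 kcal/mol barrier in electronic energy with zero-point energy at B97-D3/def2-mSVP in the gas phase (above the reactant as the data set optimised it). On the height of the barrier: the blind forecast of 77.0 kcal/mol for the barrier in electronic energy with zero-point energy at B97-D3/def2-mSVP in the gas phase (above the reactant as the data set optimised it) came out 3.8 kcal/mol too high.

What about the other direction? Between the two sides the calculation gives a reaction energy of 10.4 kcal/mol in electronic energy with zero-point energy at B97-D3/def2-mSVP in the gas phase (between the two sides as the data set optimised them). For the back reaction it gives a reverse barrier of 62.9 kcal/mol in electronic energy with zero-point energy at B97-D3/def2-mSVP in the gas phase (above the products as the data set optimised them together, as one complex).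

How long are the bonds at the saddle point? The forecaster reasoned that H4 would behave as a proton facing a hydridic H5. It expected C5-H5 to be stretched a good deal. It expected H4-H5 to be already close to its length in dihydrogen.

The lengths on the two sides give the frame. The calculation gives a C5-H5 distance of 1.11 Å in the reactant as the data set optimised it and an N4-H4 distance of 1.02 Å. On the product side it gives an H4-H5 distance of 0.75 Å in the products as the data set optimised them together. The saddle point shows H4-H5 at 1.00 Å and C5-H5 at 1.53 Å and N4-H4 at 1.39 Å at the transition state. On the new bond: the forecast of 0.95 Å for H4-H5 came out 0.05 Å too short, which counts as a hit. On the bond from carbon to hydrogen: the forecast of 1.55 Å for C5-H5 came out 0.02 Å too long, which counts as a hit.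

How far has each bond come? A word on the measures: charges are IAO charges and bond orders are Wiberg bond orders in the IAO basis, at B3LYP-D3(BJ)/def2-SVP on the data set's geometries. On the two breaking bonds: C5-H5 stands at 60% of its change in bond order at the transition state, and N4-H4 stands at 61% of its change in bond order. On the forming bond: H4-H5 stands at 37% of its change in bond order. The bond between nitrogen and carbon shows an N4-C5 bond order of 1.55.

What charges do the two hydrogens carry? In the reactant the calculation gives H5 with a charge of 0.09 e in the reactant as the data set optimised it and H4 with a charge of 0.27 e. At the saddle point it gives H5 with a charge of -0.11 e at the transition state and H4 with a charge of 0.24 e.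

In short: a barrier of 73.2 kcal/mol in electronic energy with zero-point energy at B97-D3/def2-mSVP in the gas phase (above the reactant as the data set optimised it); H4-H5 at 1.00 Å and C5-H5 at 1.53 Å and N4-H4 at 1.39 Å at the transition state.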